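In `C/[C:2]([CH3:6])=[CH:9]/[CH:7]=[N:5]/c1ccc(C#N)cc1>>C[C:2](=[CH2:6])/[CH:9]=[CH:7]\[NH:5]c1ccc(C#N)cc1`, H6-N5 forms and H6-C6 breaks: the hydrogen H6 leaves the methyl carbon C6 and ends on the imine nitrogen N5. The reactant is a conjugated imine. Its open chain of five heavy atoms runs C6, C2, C9, C7, N5, and H6 travels from one end of that chain to the other. In the reactant, C2 and C9 share a double bond, as do C7 and N5, and a single bond joins C9 to C7. C2 carries two methyl groups, one of which is C6; C9 and C7 each carry one hydrogen, C7 being the imine carbon. N5 carries a phenyl ring, with a cyano group on the ring carbon para to the one bonded to N5. In the same step, C6-C2 rises to a double bond and C2-C9 drops to a single bond, and C9-C7 rises to a double bond and C7-N5 drops to a single bond. The product is a dienamine: C6 is now a methylene end, and N5 now bears the former H6 beside the aryl ring and C7.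

We have computed 38 reactions of this reaction's class ourselves and counted them into a card (a summary in numbers, counted over reactions of one class); as drawn, each of them is a [1,5] sigmatropic shift of hydrogen from a methyl group, cis to the imine carbon and facing the lone pair of nitrogen, to the nitrogen of a 1-azadiene, giving a dienamine; these reactions all start from an aldimine of 3-methylbut-2-enal with a carbon group on nitrogen or an N-methyl aldimine of a 2-substituted 3-methylbut-2-enal. Measured from the minimum at the reactant end of the path, every barrier here is an electronic energy at ωB97M-V/def2-TZVP//B3LYP-D3(BJ)/def2-SVP in the gas phase. On the card the middle eight tenths of the barriers run from 28.1 kcal/mol to 29.5 kcal/mol, around a median of 28.9 kcal/mol. Estimating each member by the median of all the others gives a mean absolute error of 0.5 kcal/mol, and 100% of the members come out within two kcal/mol. Left out in its turn, this reaction is given 29.0 kcal/mol. The barrier that the calculation finds for this reaction is 28.9 kcal/mol. Of the card's barriers eight in ten fill a range, and this one lies inside it. The estimate stands 0.1 kcal/mol too high, which is smaller than the 0.5 kcal/mol that the card errs by on the mean. At the saddle point, H6-N5: between 1.31 Å and 1.33 Å in eight of ten of the card's reactions, 1.32 Å by the card's estimate, 1.33 Å in the calculation; H6-C6: between 1.39 Å and 1.41 Å in eight of ten of the card's reactions, 1.40 Å by the card's estimate, 1.40 Å in the calculation.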